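In `CO[C:4]1=[CH:5][C:9](=O)[C@H:8]1C(F)(F)F>>CO/[C:4]([CH:5]=[C:9]=O)=[CH:8]\C(F)(F)F` the one bond that has to be broken is C9-C8, and no link between two unjoined atoms has to be made: the other three changes, at C9-C5, C4-C8 and C5-C4, are changes of bond order between atoms already joined. As drawn, from left to right, this step is an electrocyclic ring opening of a cyclobutenone to a vinylketene. The reactant has a ring of four carbons, taken in turn C4, C5, C9 and C8. C4 carries the methoxy group through its oxygen and is joined to C5 by the double bond of the ring. C5 carries one hydrogen. C9 is the ketone carbon, with its oxygen double-bonded outside the ring, and it stands between C5 and C8. C8 is the saturated carbon of the ring: it bears one hydrogen and the trifluoromethyl group, and it is the one stereocentre of the molecule as drawn. The methoxy group and the trifluoromethyl group therefore stand on neighbouring ring carbons, joined by C4-C8. When C9-C8 breaks, the ring opens to a chain of four carbons running C8, C4, C5, C9. C9-C5 rises to a double bond. C4-C8 rises to a double bond. C5-C4 drops to a single bond. In the product C9 is the central carbon of a ketene, double-bonded to both C5 and its oxygen. C8 is now an alkene carbon with its hydrogen and the trifluoromethyl group, and the stereocentre is gone. The geometries come from B3LYP-D3(BJ)/def2-SVP; the barriers, electronic energies in the gas phase, count from the reactant at its lowest located minimum. 22.5 kcal/mol at B3LYP/def2-SVP, 22.2 kcal/mol at B3LYP-D3(BJ)/def2-SVP: this step's barrier moves by -0.3 kcal/mol between the two. That move has a median of -0.5 kcal/mol in its class (578 steps computed alike) and runs from -1.3 kcal/mol to +0.1 kcal/mol in eight of ten: this step lies inside that span. A small median move, -0.5 kcal/mol: on a next step of this class computed alike allow for 0.8 kcal/mol around the barrier at B3LYP/def2-SVP with the median added: so near the sum came to the barrier at B3LYP-D3(BJ)/def2-SVP in eight of ten or more of these steps. On this step itself 22.5 kcal/mol with the median added gives 22.0 kcal/mol, 0.2 kcal/mol from the 22.2 kcal/mol at B3LYP-D3(BJ)/def2-SVP: within that allowance.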